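`C/[N:5]=[CH:6]/[C:3](C(F)(F)F)=[N+:4]=[N-:7]`

A methyl group sits on the imine nitrogen N5, a single hydrogen sits on the imine carbon C6, and a trifluoromethyl group sits on the neighbouring carbon C3, which is also the carbon of a diazo group. The step as drawn is `C/[N:5]=[CH:6]/[C:3](C(F)(F)F)=[N+:4]=[N-:7]>>C[n:5]1[cH:6][c:3](C(F)(F)F)[n:4][n:7]1`. Read along the reactant, the atoms N5, C6, C3, N4 and N7 make an open chain: N5 is doubly bonded to C6, C6 singly bonded to C3, C3 doubly bonded to N4, and N4 doubly bonded to N7. The formal charges stand in the diazo unit, plus on the inner nitrogen N4 and minus on the terminal nitrogen N7. The ends of the chain are N5 and N7, and the methyl and trifluoromethyl groups lie outside it. Both sides of the reaction hold the same atoms, so the step is an isomerisation.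

The product is a five-membered ring with three adjacent nitrogens, a triazole, and it bears no formal charges. Which bond closes it? Only the two ends of the chain can join to give this ring, so N5-N7 forms, and N7 then stands between N4 and N5. This is the one new bond, and no bond breaks. The methyl group stays on N5, the hydrogen on C6 and the trifluoromethyl group on C3, so no group migrates. Written with localised bonds, the ring has a double bond between C6 and C3 and another between N4 and N7, and N5 has three single bonds, to the methyl carbon, to C6 and to N7. Read against the reactant, N5-C6 and C3-N4 drop to single bonds and C6-C3 rises to a double bond. The path leads from the open chain over one saddle point to the ring. How high is that saddle point?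

No structure was relaxed in a solvent: each number there rests on single points at the gas-phase geometries and is set against the gas phase; energies are electronic, at B3LYP-D3(BJ)/def2-SVP, the barrier counted from the minimum at the reactant end of the path; 0.5 kcal/mol or less counts as about the same. For this ring closure the calculation finds a barrier of 6.3 kcal/mol in the gas phase. In acetonitrile the conductor-like model lowers the barrier by 0.1 kcal/mol and SMD lowers it by 0.6 kcal/mol: the first counts as about the same as in the gas phase. In toluene the conductor-like model leaves the barrier unchanged to the tenth of a kcal/mol and SMD lowers it by 0.6 kcal/mol: the first counts as about the same as in the gas phase. In the conductor-like model the barrier comes out about the same in acetonitrile and in toluene: 0.1 kcal/mol apart. By charge is meant the IAO charge. The labelled atoms are the imine nitrogen N5, the imine carbon C6, the diazo carbon C3 and the diazo nitrogens N4 and N7; at them N5-N7 forms, and C6-C3, N5-C6 and N4-N7 change in bond order, as does C3-N4 in the drawing. Signs aside, the labelled atoms bear 0.18 e less charge at the transition state than at the reactant end of the path. Of every 100 of the 7,221 steps computed alike whose labelled atoms bear over 0.10 e less charge, signs aside, at the transition state, acetonitrile in the conductor-like model lowers the barrier in 31, leaves it about the same in 37 and raises it in 32: this step is one of the 37 with about the same barrier; in SMD acetonitrile lowers this step's barrier.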